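How high is the barrier of this step at each of four levels of theory, with the structures optimised at one of them?

The reactant `C[N:7]1[CH2:2][C@:9](C)(C(=O)C(F)(F)F)[C:5]1=O` holds a four-membered ring of N7, C2, C9 and C5. N7 bears a methyl group, C2 is a methylene carbon between N7 and C9, and C5 carries the ring's carbonyl oxygen. C9 bears a methyl group and a carbonyl group that ends in a trifluoromethyl group. The reaction as drawn is `C[N:7]1[CH2:2][C@:9](C)(C(=O)C(F)(F)F)[C:5]1=O>>C[N:7]=[C:5]=O.C[C:9](C(=O)C(F)(F)F)=[CH2:2]`. Two bonds break, C9-C5 and C2-N7. C9-C2 rises to a double bond, and N7-C5 rises to a double bond. The right side holds `C[N:7]=[C:5]=O`, which keeps the methyl group on N7 and the oxygen on C5, and `[CH2:2]=[C:9](C)C(=O)C(F)(F)F`, which keeps the methyl group and the trifluoromethyl carbonyl group on C9.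

As drawn, from left to right, this step is a [2+2] cycloreversion of a beta-lactam to an alkene and an isocyanate.

The saddle point and the minima on both sides were optimised at B3LYP-D3(BJ)/def2-SVP in the gas phase. The transition state is s-cis: the oxygen of the carbonyl group on C9 lies on the same side of its bond to C9 as the forming double bond C9-C2. Every other level is a single point on those geometries. What barrier does each level give, and what reaction energy?

Unless something else is named, barriers are counted from the reactant at its lowest located minimum and given in electronic energy, in the gas phase, at B3LYP-D3(BJ)/def2-SVP. For the step itself the calculation gives a barrier of 50.7 kcal/mol in electronic energy above the reactant at its lowest located minimum at B3LYP-D3(BJ)/def2-SVP in the gas phase. Between the two sides of the drawing stands a reaction energy of 14.8 kcal/mol in electronic energy between the separate, relaxed molecules of the two sides at B3LYP-D3(BJ)/def2-SVP in the gas phase.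

Next comes a second functional on the same basis set, PBE0-D3(BJ)/def2-SVP. This single point yields a barrier of 57.4 kcal/mol in electronic energy above the reactant at its lowest located minimum at PBE0-D3(BJ)/def2-SVP//B3LYP-D3(BJ)/def2-SVP in the gas phase. The two sides of the step are separated by a reaction energy of 23.5 kcal/mol in electronic energy between the separate, relaxed molecules of the two sides at PBE0-D3(BJ)/def2-SVP//B3LYP-D3(BJ)/def2-SVP in the gas phase. Going from B3LYP-D3(BJ)/def2-SVP to PBE0-D3(BJ)/def2-SVP//B3LYP-D3(BJ)/def2-SVP, in electronic energy in the gas phase, raises the barrier, counted from the reactant at its lowest located minimum, by 6.7 kcal/mol.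

Two levels remain, with one functional and two basis sets. Take ωB97X-D/6-311+G(d,p) now. The saddle point here comes out with a barrier of 55.2 kcal/mol in electronic energy above the reactant at its lowest located minimum at ωB97X-D/6-311+G(d,p)//B3LYP-D3(BJ)/def2-SVP in the gas phase. For the two sides the calculation has a reaction energy of 15.4 kcal/mol in electronic energy between the separate, relaxed molecules of the two sides at ωB97X-D/6-311+G(d,p)//B3LYP-D3(BJ)/def2-SVP in the gas phase. Going from B3LYP-D3(BJ)/def2-SVP to ωB97X-D/6-311+G(d,p)//B3LYP-D3(BJ)/def2-SVP, in electronic energy in the gas phase, raises the barrier, counted from the reactant at its lowest located minimum, by 4.5 kcal/mol.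

The remaining basis set belongs to ωB97X-D/def2-TZVP. Its single points yield a barrier of 55.2 kcal/mol in electronic energy above the reactant at its lowest located minimum at ωB97X-D/def2-TZVP//B3LYP-D3(BJ)/def2-SVP in the gas phase. The two sides stand apart by a reaction energy of 13.7 kcal/mol in electronic energy between the separate, relaxed molecules of the two sides at ωB97X-D/def2-TZVP//B3LYP-D3(BJ)/def2-SVP in the gas phase. Going from B3LYP-D3(BJ)/def2-SVP to ωB97X-D/def2-TZVP//B3LYP-D3(BJ)/def2-SVP, in electronic energy in the gas phase, raises the barrier, counted from the reactant at its lowest located minimum, by 4.5 kcal/mol.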